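Look at the groups around the reacting atoms in this step: `C/[CH:8]=[CH:7]/[CH:3]=[CH:9]/CO.FC(F)(F)[CH:5]=[O:4]>>C[C@@H:8]1[CH:7]=[CH:3][C@H:9](CO)[O:4][C@@H:5]1C(F)(F)F`. You will find a methyl group on C8 at one end of the diene, a hydroxymethyl group on C9 at the other end, and a trifluoromethyl group and one hydrogen on C5, the aldehyde carbon. The step drawn here, read from left to right, is a hetero-Diels-Alder reaction of a diene with a heterodienophile. What are the two molecules on the left? One is an open-chain alcohol whose carbons C8, C7, C3 and C9 make up the diene, with both carbon-carbon double bonds drawn trans. The other is trifluoroacetaldehyde, its double bond lying between C5 and O4. And on the right? You have one molecule, a six-membered ring of O4, C5, C8, C7, C3 and C9. Which bonds are new there? C8-C5 forms, and C9-O4 forms. Which are gone? No bond is lost outright, but three double bonds are: C5-O4 drops to a single bond, C8-C7 drops to a single bond, and C3-C9 drops to a single bond. C7-C3 rises to a double bond. In the product, C5, C8 and C9 are stereocentres, each drawn with a defined configuration. A reaction energy is the difference between the separate, relaxed molecules of the two sides; all energies are electronic energies in the gas phase; the two levels differ in how the energy is computed, not in the structures: the geometries are those of B3LYP-D3(BJ)/def2-SVP. For this step the calculation gives a reaction energy of -27.3 kcal/mol at B3LYP/def2-SVP and of -36.1 kcal/mol at B3LYP-D3(BJ)/def2-SVP; that is a shift of -8.8 kcal/mol. Within the class, over 648 counted steps, the same change of level shifts the reaction energy by -6.7 kcal/mol in the median, by -8.3 kcal/mol to -5.1 kcal/mol in eight of ten; this step is among those counted and lies under that span. As to a further step of the class, take 6.7 kcal/mol off the value at B3LYP/def2-SVP, and the result estimates that step's reaction energy at B3LYP-D3(BJ)/def2-SVP, with a margin of 1.6 kcal/mol, that span's farthest reach from its median; it is the shift's spread that the margin measures: how near either level comes to the true value is another matter. Worked on this step, -27.3 kcal/mol less 6.7 kcal/mol makes -34.0 kcal/mol, where B3LYP-D3(BJ)/def2-SVP gives -36.1 kcal/mol, 2.1 kcal/mol away, outside the margin.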